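Start with what sits on the reacting atoms in `[CH:1]#[N+:4][O-:9].CC(C)N(C)[C:3]#[N:2]>>CC(C)N(C)[c:3]1[o:9][n:4][cH:1][n:2]1`. As drawn, from left to right, this step is a 1,3-dipolar cycloaddition of a nitrile oxide to a nitrile.

The nitrile oxide `[CH:1]#[N+:4][O-:9]` is a chain of three heavy atoms: C1, N4 and O9. C1 carries a single hydrogen and a triple bond to N4. N4 bears the formal plus charge and O9 the formal minus charge, and O9 is bonded to N4 alone. No carbon substituent sits anywhere on this partner.

The nitrile `CC(C)N(C)[C:3]#[N:2]` has its triple bond between C3 and N2. N2 is bonded to C3 alone. C3 carries an amine nitrogen, and that nitrogen bears a methyl group and an isopropyl group, so it has no hydrogen on it. The substituents of this partner therefore all stand on the carbon end of the cyano group.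

Two bonds must form, and the drawing says which. C1-N2 forms, joining the hydrogen-bearing carbon of the nitrile oxide to the nitrile nitrogen. O9-C3 forms, joining the oxygen to the nitrile carbon that carries the amine. The two ends of the chain are thus tied to the two ends of the cyano group, carbon to nitrogen and oxygen to carbon. C1-N4 and N2-C3, each drawn as a triple bond in the reactants, become ring bonds. Nothing leaves: every atom of both reactants ends up in the product.

The product `CC(C)N(C)[c:3]1[n:2][cH:1][n:4][o:9]1` has a new ring of C3, O9, N4, C1 and N2, and it is uncharged as drawn. C1 still bears its hydrogen, and C3 now bears O9, N2 and the amine.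

Counted from the separated molecules: electronic energies, gas phase, geometries from B3LYP-D3(BJ)/def2-SVP throughout. This step's barrier is 14.4 kcal/mol at B3LYP/def2-SVP and 10.4 kcal/mol at B3LYP-D3(BJ)/def2-SVP: it moves by -4.0 kcal/mol. Eight of ten of the 56 steps of its class computed alike show a move between -5.7 kcal/mol and -4.2 kcal/mol, with a median of -4.9 kcal/mol: this step lies over the upper end of that span. For a next step of this class computed alike: add the class's median to the barrier at B3LYP/def2-SVP and allow for 0.8 kcal/mol: in eight of ten or more of these steps the sum lay that near the barrier at B3LYP-D3(BJ)/def2-SVP. This step's own sum, 9.5 kcal/mol, misses its barrier at B3LYP-D3(BJ)/def2-SVP by 0.9 kcal/mol: more than the allowance; with nothing added the two barriers lie 4.0 kcal/mol apart; this step is itself among the 56 steps counted.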